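`CC[C@]1(C(=O)OC)C[C@@H:7]2[CH:4]=[N:9][C@H:2]1[N:5]=[N:3]2`

The bonds that matter here are C7-N3 and N5-C2, and the reaction as drawn is `CC[C@]1(C(=O)OC)C[C@@H:7]2[CH:4]=[N:9][C@H:2]1[N:5]=[N:3]2>>CC[C@]1(C(=O)OC)C[CH:7]=[CH:4][N:9]=[CH:2]1.[N:3]#[N:5]`. Both of those bonds break, and nothing new joins atoms that were apart at the start. The left side is bicyclic. C2 and C7 are the bridgeheads, and three bridges of two atoms run between them: N5 and N3 in one, C4 and N9 in another, and in the third the methylene group and the quaternary carbon that carries the ethyl group and the methyl ester. That quaternary carbon is bonded to C2, the methylene group to C7.

With C7-N3 and N5-C2 gone, the bonding in what remains has to change. C7-C4 rises to a double bond, C2-N9 rises to a double bond, and N9-C4 drops to a single bond. N3-N5 rises to a triple bond and leaves as dinitrogen, `N#N`, while `CC[C@@]1(C(=O)OC)C=NC=CC1` remains, a ring of six atoms with one nitrogen. The step drawn here, read from left to right, is a retro-Diels-Alder loss of dinitrogen from the bicyclic adduct of an azine and an alkene.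

For anyone planning around this adduct, two things stay open. How high is the saddle point for this loss of nitrogen? And how much does that number depend on the level of theory chosen? The saddle point and the minima on both sides were optimised at B3LYP-D3(BJ)/def2-SVP, and the other two levels are single points on those geometries. The level here is B3LYP-D3(BJ)/def2-SVP in the gas phase and the kind of energy electronic energy, save where another is named; a barrier is measured from the reactant at its lowest located minimum. On that footing the calculation gives a barrier of 7.6 kcal/mol at B3LYP-D3(BJ)/def2-SVP in the gas phase, in electronic energy, above the reactant at its lowest located minimum. The first single point on the same saddle point comes to a barrier of 9.5 kcal/mol at M06-2X/def2-TZVP//B3LYP-D3(BJ)/def2-SVP in the gas phase, in electronic energy, above the reactant at its lowest located minimum. The second stands at a barrier of 10.9 kcal/mol at ωB97M-V/def2-TZVP//B3LYP-D3(BJ)/def2-SVP in the gas phase, in electronic energy, above the reactant at its lowest located minimum.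

Now the other end of the path, with the nitrogen gone and the two products apart. The starting figure here is a reaction energy of -29.7 kcal/mol at B3LYP-D3(BJ)/def2-SVP in the gas phase, in electronic energy, between the separate, relaxed molecules of the two sides. The two single points come out at a reaction energy of -35.1 kcal/mol at M06-2X/def2-TZVP//B3LYP-D3(BJ)/def2-SVP in the gas phase, in electronic energy, between the separate, relaxed molecules of the two sides and a reaction energy of -33.1 kcal/mol at ωB97M-V/def2-TZVP//B3LYP-D3(BJ)/def2-SVP in the gas phase, in electronic energy, between the separate, relaxed molecules of the two sides.

Back to the saddle point, and to the gap from level to level, in the same order. Set against B3LYP-D3(BJ)/def2-SVP, M06-2X/def2-TZVP//B3LYP-D3(BJ)/def2-SVP raises the barrier, counted from the reactant at its lowest located minimum, by 1.9 kcal/mol, both in electronic energy in the gas phase. For the second single point, set against B3LYP-D3(BJ)/def2-SVP, ωB97M-V/def2-TZVP//B3LYP-D3(BJ)/def2-SVP raises the barrier, counted from the reactant at its lowest located minimum, by 3.3 kcal/mol, both in electronic energy in the gas phase.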